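Start with what the drawing alone allows: `C/[N:1]=[C:3](\c1ccc(-c2ccccc2Cl)cc1)[N:2]=[N+:9]=[N-:4]>>C[n:1]1[c:3](-c2ccc(-c3ccccc3Cl)cc2)[n:2][n:9][n:4]1`. On the left, N1 carries a methyl group and is double-bonded to C3. C3 carries a phenyl ring, and that ring holds, at the position opposite, a second phenyl ring with a chlorine beside the link between the two. C3 also holds a chain of three nitrogens, joined through N2 and running on to N9 and then to the terminal N4. N9 bears a formal positive charge and N4 a formal negative one. On the right, the methyl group still stands on N1 and the pair of rings still stands on C3. The right side holds a five-membered ring of one carbon and four nitrogens. One bond forms as drawn: N1-N4, and it closes that ring. As drawn, from left to right, this step is an azide-tetrazole ring closure. Besides N1-N4, the bonds C3-N2, N1-C3, N2-N9 and N9-N4 change their order.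

That is all the structures can give. A careful reader still has to ask several things. How high is the barrier? Where along the path does the transition state lie? Do the bonds change in one stage or in several? At what position is N1-N4 half changed? And how do the two ends of the path compare in energy?

Each answer needs terms that have been defined. Bond orders are Wiberg bond orders in the IAO basis. Heights need a stated basis as well: what follows is electronic energy at B3LYP-D3(BJ)/def2-SVP in the gas phase wherever nothing else is named, with each barrier counted from the minimum at the reactant end of the path.

The thing to examine on the path is the distance between N1 and N4, the two atoms that the new bond must join. 25% into the stretch of the path in which the bonds change, the electronic energy at B3LYP-D3(BJ)/def2-SVP in the gas phase stands at 12.8 kcal/mol above the minimum at the reactant end of the path; N1-N4 is 2.26 Å long (bond order 0.26).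

Is that point the summit? Its location has to be established separately. The transition state lies at 32% of the stretch of the path in which the bonds change, and judged by how far the bond changes have come, the transition state is early.

How high is that summit, then? The calculation gives a barrier in electronic energy above the minimum at the reactant end of the path at B3LYP-D3(BJ)/def2-SVP in the gas phase that comes to 13.0 kcal/mol, and beside it stands a barrier in electronic energy above the minimum at the reactant end of the path at ωB97M-V/def2-TZVP//B3LYP-D3(BJ)/def2-SVP in the gas phase that comes to 13.8 kcal/mol.

One height says nothing about the number of stages, so that question needs its own answer. Along the path the bonds change in one stage.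

What about the new bond on its own, at what position is N1-N4 half changed? N1-N4 is half changed at 58% of the stretch of the path in which the bonds change.

Then look once more at the distance between N1 and N4. 98% into the stretch of the path in which the bonds change, the electronic energy at B3LYP-D3(BJ)/def2-SVP in the gas phase stands at 12.8 kcal/mol below the minimum at the reactant end of the path; N1-N4 is 1.43 Å long (bond order 1.13). At 98% of that stretch the path is not yet at its end: the energy there lies 5.4 kcal/mol above the minimum at the product end of the path. The step carries a reaction energy of -18.2 kcal/mol in electronic energy between the minima at the two ends of the path at B3LYP-D3(BJ)/def2-SVP in the gas phase.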